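The bonds to be made and broken in `c1ccc([C@H:8]2[CH:5]=[CH:1][CH2:2]2)nc1>>c1ccc(/[CH:8]=[CH:5]/[CH:1]=[CH2:2])nc1` all lie among four carbon atoms: C8-C2 has to break, C8-C5 and C1-C2 each have to gain a second bond, and C5-C1 has to give up its second bond. The step drawn here, read from left to right, is an electrocyclic ring opening of a cyclobutene. The reactant is a neutral cyclobutene whose four-membered ring consists of C8, C5, C1 and C2. C5 and C1 are the two alkene carbons, joined by the ring's double bond, and each bears one hydrogen. C2 is the ring's methylene carbon, with two hydrogens and no other substituent. C8 bears one hydrogen and a pyridine ring, attached through the pyridine carbon that neighbours the nitrogen, so the pyridine nitrogen stands two bonds from C8. C8 is also the stereocentre of the molecule, and one configuration is drawn. The ring bond C8-C2 joins the two saturated carbons and lies across the ring from the double bond C5-C1. The product is an open-chain diene bearing the same pyridine ring: C8-C2 is lost, C8-C5 rises to a double bond, C1-C2 rises to a double bond, and C5-C1 drops to a single bond. C2 is now a methylene end. C8, now a doubly bonded carbon with its hydrogen and the pyridine ring, has ceased to be a stereocentre, and the new double bond C8-C5 is drawn trans. Gas phase, electronic energies, barriers from the reactant at its lowest located minimum; the geometries come from B3LYP-D3(BJ)/def2-SVP. This step's barrier is 28.2 kcal/mol at B3LYP/def2-SVP and 28.3 kcal/mol at B3LYP-D3(BJ)/def2-SVP: it moves by +0.1 kcal/mol. For that change the class's median is -0.7 kcal/mol over 208 steps computed alike; eight of ten lie between -1.0 kcal/mol and +0.1 kcal/mol; this step lies at the upper edge of that span. The barrier at B3LYP/def2-SVP with the class's median added came within 0.8 kcal/mol of the barrier at B3LYP-D3(BJ)/def2-SVP in eight of ten or more of these steps: allow for as much on a next step of the class. This step's own sum, 27.5 kcal/mol, misses its barrier at B3LYP-D3(BJ)/def2-SVP by 0.8 kcal/mol: within the allowance.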